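`N#Cc1cccc([C:5]#[CH:9])c1.C[S:2][OH:4]>>C[S@:2](/[CH:9]=[CH:5]/c1cccc(C#N)c1)=[O:4]`

`FC(F)(F)[C:5]#[CH:9].C[S:2][OH:4]>>C[S@@:2](/[CH:9]=[CH:5]/C(F)(F)F)=[O:4]`

Each of the two reactions drawn here, read from left to right, is a syn addition of a sulfenic acid to an alkyne over five centres, giving the vinyl sulfoxide.

One thing differs between the two structures: the group on C5, a 3-cyanophenyl ring in the 3-cyanophenyl member and a trifluoromethyl group in the trifluoromethyl member. Each alkyne is terminal: C5 carries the group, C9 carries its own hydrogen, and C5 and C9 share a triple bond. The partner in both reactions is methanesulfenic acid: a methyl group on S2, O4 on S2, and H4 on O4. The bond changes are the same in both: C5-H4 forms, C9-S2 forms, O4-H4 breaks. The five centres are C5, C9, S2, O4 and H4. The changed group is bonded directly to C5, an atom that gains a bond. In the trifluoromethyl member, the carbon attached to C5 bears three fluorines. In the 3-cyanophenyl member, a ring carbon is attached to C5, and the cyano group stands meta to that carbon, further off from the reacting atoms. Both products are vinyl sulfoxides: S2 bears its methyl group, O4 and C9, while C9 and C5 are joined by a double bond, with S2 and the group trans across it.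

The barriers are told in electronic energy, in the gas phase; no structure is optimised anew for either level: the geometries are those of B3LYP-D3(BJ)/def2-SVP; which barrier is the lower is said only for gaps over 1.0 kcal/mol; a barrier means, for both members, the height above the separated molecules. At B3LYP-D3(BJ)/def2-SVP the calculation gives 8.7 kcal/mol for the 3-cyanophenyl member and 3.3 kcal/mol for the trifluoromethyl member; the gap is 5.4 kcal/mol, and the lower barrier is the trifluoromethyl member's. The barriers at B3LYP-D3(BJ)/def2-TZVP are 10.4 kcal/mol for the 3-cyanophenyl member and 4.9 kcal/mol for the trifluoromethyl member: the trifluoromethyl member has the lower one, by 5.5 kcal/mol. With the change of level the 3-cyanophenyl member's barrier moves by +1.7 kcal/mol and the trifluoromethyl member's by +1.6 kcal/mol; the gap, the trifluoromethyl member's barrier less the 3-cyanophenyl member's, goes from -5.4 kcal/mol to -5.5 kcal/mol: a move of 0.1 kcal/mol. For the 212 pairs counted in this class, which 169 reactions make up, a gap moves by 0.3 kcal/mol in the median where a barrier moves by 1.8 kcal/mol (sizes alone), and by 0.6 kcal/mol or less in eight pairs of ten; counted over the 99 pairs whose gap is called at B3LYP-D3(BJ)/def2-SVP: the same order at B3LYP-D3(BJ)/def2-TZVP in 86, the other order in none, too close to call in 13; this pair is among those counted. As for a further pair of this class, take the gap at B3LYP-D3(BJ)/def2-SVP as the estimate of the gap at B3LYP-D3(BJ)/def2-TZVP, usually to within 0.6 kcal/mol; a single barrier is another matter: its median move, 1.8 kcal/mol, is at least twice the gap's, 0.3 kcal/mol; none of these numbers says how accurate either level is. Worked on this pair: a move of 0.1 kcal/mol, within the 0.6 kcal/mol that eight of ten keep; the pair's order holds: the trifluoromethyl member has the lower barrier at B3LYP-D3(BJ)/def2-SVP and at B3LYP-D3(BJ)/def2-TZVP.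

How often such an estimate holds was counted on some computed cases of the class; for further cases it may hold less often.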